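Two reacting centres can be read directly off the drawing. In `COC(=O)[C:4](C#N)=[N+:3]=[N-:5]`, C4 carries an ester group and a cyano group and is bound to N3, the central nitrogen of the diazo unit, which bears a formal positive charge; the terminal N5 bears a formal negative charge. In `CN(C)[C:8]#[N:2]`, C8 carries a dimethylamino group and is joined to N2 by a triple bond. The cyano group on C4 stays untouched as drawn; the one that reacts belongs to the second molecule.

The step as drawn is `COC(=O)[C:4](C#N)=[N+:3]=[N-:5].CN(C)[C:8]#[N:2]>>COC(=O)[C@:4]1(C#N)[N:3]=[N:5][N:2]=[C:8]1N(C)C`.

As drawn, from left to right, this step is a 1,3-dipolar cycloaddition of a diazo compound to a cyano group.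

Two bonds form, C4-C8 and N5-N2, and the product holds a five-membered ring of C4, N3, N5, N2 and C8. C4-N3 drops to a single bond. C8-N2, a triple bond on the left, stands as a double bond on the right.

The drawing settles the connectivity and leaves the energies open. What number is meant by the barrier of this saddle point? How high does it stand above the two separated molecules? How far does that height depend on the method that assigns an energy to unchanged geometries? What does a surrounding medium do to it? And where, in energy, does the step end?

Energies are given in electronic energy at ωB97M-V/def2-TZVP//B3LYP-D3(BJ)/def2-SVP in the gas phase and a barrier is counted from the separated molecules, unless something else is named. On that convention the calculation gives a 28.3 kcal/mol barrier in electronic energy above the separated molecules at ωB97M-V/def2-TZVP//B3LYP-D3(BJ)/def2-SVP in the gas phase.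

The same saddle point can be quoted differently with its structures left untouched. One set of structures, the saddle point and the minima on both sides as optimised at B3LYP-D3(BJ)/def2-SVP, gives a barrier in electronic energy above the separated molecules in the gas phase of 22.9 kcal/mol at B3LYP-D3(BJ)/def2-SVP, 20.9 kcal/mol at B3LYP-D3(BJ)/6-31G(d), 27.1 kcal/mol at B3LYP-D3(BJ)/def2-TZVP, 31.2 kcal/mol at M06-2X/def2-TZVP and 28.3 kcal/mol at ωB97M-V/def2-TZVP.

Each of these values can also be read as a shift from the level that produced the geometries, and the sets of structures stay the same throughout. Going through them in turn, from B3LYP-D3(BJ)/def2-SVP to B3LYP-D3(BJ)/6-31G(d)//B3LYP-D3(BJ)/def2-SVP the barrier, counted from the separated molecules, falls by 2.0 kcal/mol; both barriers are in electronic energy in the gas phase. Next, from B3LYP-D3(BJ)/def2-SVP to B3LYP-D3(BJ)/def2-TZVP//B3LYP-D3(BJ)/def2-SVP the barrier, counted from the separated molecules, rises by 4.2 kcal/mol; both barriers are in electronic energy in the gas phase. The third of these shifts belongs to a different functional: from B3LYP-D3(BJ)/def2-SVP to M06-2X/def2-TZVP//B3LYP-D3(BJ)/def2-SVP the barrier, counted from the separated molecules, rises by 8.3 kcal/mol; both barriers are in electronic energy in the gas phase.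

The medium is the remaining variation, with two continuum models applied to each of two solvents. At B3LYP-D3(BJ)/def2-SVP, in electronic energy, a conductor-like polarizable continuum model of acetonitrile in place of the gas phase raises the barrier, counted from the separated molecules, by 5.5 kcal/mol. With the second model, at B3LYP-D3(BJ)/def2-SVP, in electronic energy, the SMD (solvation model based on density) continuum model of acetonitrile in place of the gas phase raises the barrier, counted from the separated molecules, by 6.0 kcal/mol.

The other solvent receives the same pair of treatments. At B3LYP-D3(BJ)/def2-SVP, in electronic energy, a conductor-like polarizable continuum model of toluene in place of the gas phase raises the barrier, counted from the separated molecules, by 3.0 kcal/mol. With the second model, at B3LYP-D3(BJ)/def2-SVP, in electronic energy, the SMD (solvation model based on density) continuum model of toluene in place of the gas phase raises the barrier, counted from the separated molecules, by 4.4 kcal/mol.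

There remains the end of the path, the ring itself. The step has a 1.3 kcal/mol reaction energy in electronic energy between the minima at the two ends of the path at B3LYP-D3(BJ)/def2-SVP in the gas phase. The path also shows a -3.5 kcal/mol reaction energy in electronic energy between the minima at the two ends of the path at ωB97M-V/def2-TZVP//B3LYP-D3(BJ)/def2-SVP in the gas phase.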